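Which bonds have to be made and broken in this step, `NC(=O)[C@H]1C[C@H:1]2[CH:3]=[CH:6][C@@H:8]1[C:5](=O)[O:4]2>>O=[C:5]=[O:4].NC(=O)[C@H]1C[CH:1]=[CH:3][CH:6]=[CH:8]1`?

The step drawn here, read from left to right, is a retro-Diels-Alder loss of carbon dioxide from the bicyclic adduct of a 2-pyrone and an alkene.

C8-C5 and C1-O4 have to break. Nothing is made between atoms that stood apart. The reactant is a bicycle with C1 and C8 as its bridgeheads, and three bridges of two atoms each run between them: C3 and C6 joined by a double bond, the lactone unit of C5 and O4, and a saturated pair of carbons. C1 carries one hydrogen, O4, C3 and the methylene carbon of that saturated pair. C8 carries one hydrogen, C5, C6 and the other carbon of the pair, which bears the amide group. C5 holds a carbonyl oxygen besides O4. The carbon dioxide that leaves contains C5 and O4, and O4-C5 rises to a double bond. In the remaining ring of six carbons, C3-C1 rises to a double bond, C8-C6 rises to a double bond, and C6-C3 drops to a single bond.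

Barriers are told in electronic energy, at B3LYP-D3(BJ)/def2-SVP; the zero of every barrier is the reactant at its lowest located minimum; a solvent model enters by single points alone, on the geometries optimised in the gas phase. For this step the calculation gives a barrier of 30.4 kcal/mol in the gas phase and of 29.5 kcal/mol in a conductor-like polarizable continuum model of toluene; that makes a shift of -0.9 kcal/mol. Among the steps counted for the class, 400 in all, the shifts centre on a median of -0.9 kcal/mol, with eight of ten inside -1.2 kcal/mol to -0.3 kcal/mol; this step is one of the counted; it lies within that span. As for a further step of this class, take 0.9 kcal/mol off the value in the gas phase, and the result estimates that step's barrier in the conductor-like model of toluene; the margin on that is 0.6 kcal/mol (so far does the span reach from its median); the margin is as wide as the shift scatters in the class and says nothing of a model's accuracy; the margin of this class is larger than half of its median shift (0.6 kcal/mol against 0.9 kcal/mol): in eight of ten counted steps the barrier shifts the same way, by -1.2 kcal/mol at one end and -0.3 kcal/mol at the other. For the step at hand, 30.4 kcal/mol less 0.9 kcal/mol gives 29.5 kcal/mol, the very value computed in the conductor-like model of toluene, to the tenth; the barrier in the gas phase, left as it is, lies 0.9 kcal/mol from the value computed in the conductor-like model of toluene. With the geometries unchanged, a better level, ωB97M-V/def2-TZVP, gives this step a gas-phase barrier of 37.4 kcal/mol.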